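The forecaster could see the drawn reaction: `CC(=O)N1CCC[C@H](N[C:7](=O)[O-:6])[C@@H]1CO[C@H]1CC[C@@H](C(C)C)CC1.C[CH2:2][Br:8]>>CC(=O)N1CCC[C@H](N[C:7](=O)[O:6][CH2:2]C)[C@@H]1CO[C@H]1CC[C@@H](C(C)C)CC1.[Br-:8]`. The left-hand species is the substrate and the right-hand one is the bromoethane. The forecaster could also see that O6-C2 forms and C2-Br8 breaks, and it knew the level of the calculation and the medium. It saw no number of the calculation.

What happens here is a displacement of halide from an alkyl halide by a carbamate anion.

What barrier should such a step have? The forecaster pictured O6 attacking C2 from the side opposite Br8. It expected a bare anion to be highly reactive. It reasoned that the attraction holding the partners should be given back at the transition state. The forecaster judged the anion a moderate nucleophile since its charge should be shared between two oxygens through C7. It thought internal contacts in the anion should raise the barrier slightly. It assumed the methyl group on C2 would add some cost. The forecaster concluded on a figure for the barrier from these points.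

How stretched should the two bonds be? The forecaster reasoned that turning the anion into a neutral ester should release energy. It expected a transition state with C2-Br8 stretched beyond its normal length and O6-C2 partly formed. The forecaster concluded on a length for each bond.

How high is the barrier, then? Both energies and geometries come from a neural network potential, OrbMol v2. The measure is gas-phase free energy (low modes treated after Grimme, 1 atm and 298 K), from the partners' complex, save where noted. The computation gives a 16.1 kcal/mol barrier for this step. The blind guess of 18.0 kcal/mol for the barrier lies 1.9 kcal/mol over the calculated value. The path was traced from one starting conformer.

What does the saddle point look like in its bonding? Bond orders (Wiberg) and charges were computed with GFN2-xTB. The two reacting bonds and the neighbouring C7-O6 come out with a bond order of 0.32 for O6-C2 at the saddle, a bond order of 0.52 for C2-Br8 and a bond order of 1.34 for C7-O6.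

Has charge moved between the partners? The substrate has given up charge at the transition state, and the bromoethane has taken up charge at the saddle point.

That leaves the distances. For the breaking bond the structures show C2-Br8 of length 1.98 Å at the path's start and a C2-Br8 distance of 2.46 Å at the saddle. The guess of 2.35 Å for C2-Br8 is 0.11 Å shorter than the calculated value.

The new bond shows O6-C2 measuring 1.44 Å at the end of the path and an O6-C2 distance of 2.05 Å in the transition state. The forecast of 2.02 Å for O6-C2 is 0.03 Å shorter than the calculated value. The potential approximates ωB97M-V in def2-TZVPD.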